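`[H]/[N:5]=[CH:7]/[CH:6]=[C:2](\C)N.C=[CH2:3]`

The ring of atoms in which the bonds change has six members at the saddle point: C2, C3, H3, N5, C7 and C6. I read the step off the structures. The reactant `[H]/[N:5]=[CH:7]/[CH:6]=[C:2](\C)N` has a methyl group and an amino group on C2. C2 is double-bonded to C6, C6 is joined to C7, and C7 is double-bonded to N5, which bears one hydrogen. The second reactant `C=[CH2:3]` is the source of C3, and C3 bears H3. C2-C3 forms. N5-H3 forms. C3-H3 breaks. That makes two bonds formed and one broken. N5-C7 drops to a single bond. C6-C7 rises to a double bond. C2-C6 drops to a single bond. The product is `C=[CH:3][C:2](C)(N)/[CH:6]=[CH:7]\[NH2:5]`, with C3 now attached to C2 and two hydrogens on N5.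

The saddle point and the minima on both sides were optimised at B3LYP-D3(BJ)/def2-SVP. The other levels are single points on those geometries. How high is the barrier at the level of the geometry? What does each other level give for this saddle point? Which way does each shift go, and by how much?

I fix the convention now: energies are given in electronic energy at B3LYP-D3(BJ)/def2-SVP in the gas phase, unless something else is named, and a barrier is counted from the separated molecules. The calculation puts this step at a barrier of 35.6 kcal/mol in electronic energy above the separated molecules at B3LYP-D3(BJ)/def2-SVP in the gas phase. I count every shift against that number.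

Now the other levels, one functional after another. I start with the same basis set. On those geometries the step comes out with a barrier of 42.6 kcal/mol in electronic energy above the separated molecules at B3LYP/def2-SVP//B3LYP-D3(BJ)/def2-SVP in the gas phase. Going from B3LYP-D3(BJ)/def2-SVP to B3LYP/def2-SVP//B3LYP-D3(BJ)/def2-SVP, in electronic energy in the gas phase, raises the barrier, counted from the separated molecules, by 7.1 kcal/mol.

Next I change the basis set as well. The step now has a barrier of 41.5 kcal/mol in electronic energy above the separated molecules at M06-2X/def2-TZVP//B3LYP-D3(BJ)/def2-SVP in the gas phase. Going from B3LYP-D3(BJ)/def2-SVP to M06-2X/def2-TZVP//B3LYP-D3(BJ)/def2-SVP, in electronic energy in the gas phase, raises the barrier, counted from the separated molecules, by 6.0 kcal/mol.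

One level remains, and it shares that basis set. On the same geometries it yields a barrier of 42.1 kcal/mol in electronic energy above the separated molecules at ωB97M-V/def2-TZVP//B3LYP-D3(BJ)/def2-SVP in the gas phase. Going from B3LYP-D3(BJ)/def2-SVP to ωB97M-V/def2-TZVP//B3LYP-D3(BJ)/def2-SVP, in electronic energy in the gas phase, raises the barrier, counted from the separated molecules, by 6.5 kcal/mol.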